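`CC(C)C[C:5]1=[C:6](C(F)(F)F)[N:8](C)[C:9](=[O:2])[C:1]1=O>>CC(C)C[C:5](/[C:6](C(F)(F)F)=[N:8]/C)=[C:1]=O.[C-:9]#[O+:2]`

`CC(=O)N(C)[C:5]1=[C:6](C(F)(F)F)[N:8](C)[C:9](=[O:2])[C:1]1=O>>CC(=O)N(C)[C:5](/[C:6](C(F)(F)F)=[N:8]/C)=[C:1]=O.[C-:9]#[O+:2]`

The two reactions drawn here belong to one class: read from left to right, each is a loss of carbon monoxide from a pyrrole-2,3-dione to an imidoylketene.

The isobutyl member and the acetyl(methyl)amino member share one reacting core. Each reactant is a five-membered ring of four carbons and one nitrogen. Around that ring, N8 carries a methyl group and is bonded to C9 and C6; C9 and C1 are neighbouring carbonyl carbons, with O2 on C9; C5 and C6 are joined by a double bond, and C6 carries a trifluoromethyl group. In both members the drawing breaks two bonds, N8-C9 and C9-C1, and forms no bond between atoms that were apart. C9 leaves the ring with O2 as carbon monoxide. The ring is thereby opened: N8-C6 rises to a double bond, C1-C5 rises to a double bond, C9-O2 rises to a triple bond, and C5-C6 drops to a single bond. C1, still bearing its oxygen, becomes the ketene carbon, and N8 keeps its methyl group.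

The group on C5 is the one change between the members. The isobutyl member has an isobutyl group there, attached through its methylene carbon; the acetyl(methyl)amino member has a nitrogen bearing a methyl and an acetyl group, attached through that nitrogen. C5 is an end of neither broken bond: it is bonded directly to C6 and to C1, and C1 is an end of the broken C9-C1. The group stays on C5 in the imidoylketene, which stands beside carbon monoxide as the second product.

Either member's barrier starts from the reactant at its lowest located minimum; at 1.0 kcal/mol or less a gap counts as too close to call; no structure is optimised anew for the other kind of energy: geometries and harmonic frequencies are those of B3LYP-D3(BJ)/def2-SVP; the barriers are told at B3LYP-D3(BJ)/def2-SVP, in the gas phase, all of them; 298.15 K and 1 atm, ideal gas, are the conditions of the free energies. The isobutyl member comes to a barrier of 51.2 kcal/mol in electronic energy, the acetyl(methyl)amino member to one of 49.8 kcal/mol: the two lie 1.4 kcal/mol apart, and the acetyl(methyl)amino member has the lower barrier. In free energy the calculation gives 46.9 kcal/mol for the isobutyl member and 44.5 kcal/mol for the acetyl(methyl)amino member; between the two lies a gap of 2.4 kcal/mol, the acetyl(methyl)amino member being the lower. The barriers move by -4.3 kcal/mol for the isobutyl member and by -5.3 kcal/mol for the acetyl(methyl)amino member between electronic energy and free energy; taken as the acetyl(methyl)amino member's barrier less the isobutyl member's, the gap is -1.4 kcal/mol in electronic energy and -2.4 kcal/mol in free energy, a move of 1.0 kcal/mol. Across 202 counted pairs of 139 reactions in this class, the same change of the kind of energy moves a barrier by 4.6 kcal/mol in the median and a pair's gap by 0.3 kcal/mol, sizes without sign; eight of ten gaps move by 0.8 kcal/mol or less; 139 of the pairs have a gap that is called in electronic energy: in free energy the order is kept in 133 of these, turned round in none and too close to call in 6; this pair is one of those counted. Should a further pair of this class come up, what the gap is in electronic energy serves as the estimate in free energy, and 0.8 kcal/mol is what eight of ten keep within; the barriers themselves move at least twice as far: 4.6 kcal/mol in the median against 0.3 kcal/mol; these numbers leave aside how near the harmonic treatment comes to the truth. With 1.0 kcal/mol, the move of this pair's gap lies beyond the 0.8 kcal/mol that eight of ten keep; and the order stands: the lower barrier is the acetyl(methyl)amino member's in electronic energy and in free energy.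

How often such an estimate holds was counted on some computed cases of the class; for further cases it may hold less often.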